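The reactant `C/[C:6](=[CH:1]/O)[NH:4][CH2:2][CH2:8]C` is an enamine whose nitrogen N4 carries one hydrogen and a propyl chain. In that chain the methylene carbon C2 is bonded to N4, and C8 is the next methylene carbon, bearing the terminal methyl group. On the other side N4 is bonded to C6, which carries a methyl group and is drawn with a double bond to C1. C1 bears a hydroxyl group and one hydrogen. In the product `C/[C:6]([C@H:1](O)[CH2:8]C)=[NH+:4]/[CH2-:2]` the ethyl group that begins at C8 stands on C1, which has become a saturated carbon with the hydroxyl group still attached. As drawn, C8-C1 forms and C2-C8 breaks. C6-C1 drops to a single bond, and N4-C6 rises to a double bond. N4 is drawn with a positive formal charge and C2, now a terminal methylene carbon on nitrogen, with a negative one. The reacting atoms C8, C2, N4, C6 and C1 make up a ring of five atoms at the transition state.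

From the structures one would expect a difficult step. The forecaster reasoned that the charge-separated product should lie high above the neutral enamine, so that the transition state should be late. It reasoned that the ethyl group would have to leave C2 with the electron pair staying behind on C2, and that the fragment would then have to find C1 at the other end of the enamine unit. The forecaster judged the cyclic array of five atoms to be awkward. It therefore expected the cleavage of C2-C8 to run ahead of bond making at C1, giving a path in two stages through one transition state. The forecaster argued that cleaving a carbon-carbon single bond with no compensating bond making should cost dearly, and that the barrier should exceed ordinary pericyclic values.

Two conventions are needed for following the path: what follows is electronic energy at B3LYP-D3(BJ)/def2-SVP in the gas phase wherever nothing else is named, with each barrier counted from the minimum at the reactant end of the path, and by bond order is meant the Wiberg bond order in the IAO basis, by charge the IAO charge. The place to look is the top of the profile, where C8 stands between its old partner C2 and its new partner C1: 51% into the stretch of the path in which the bonds change, the electronic energy at B3LYP-D3(BJ)/def2-SVP in the gas phase stands at 83.3 kcal/mol above the minimum at the reactant end of the path; C8-C1 is 2.29 Å long (bond order 0.40), C2-C8 is 2.38 Å long (0.45). Where the saddle point lies on this stretch is the next question, and the transition state comes at 53% of the stretch of the path in which the bonds change. On its position, the blind forecast that the transition state would be late does not hold: judged by how far the bond changes have come, the transition state is central. Each of the two carbon-carbon bonds has its own midpoint of change: C2-C8 is half changed at 47% of the stretch of the path in which the bonds change, and C8-C1 is half changed at 57% of that stretch. As for the sequence, the blind forecast that C2-C8 would change before C8-C1 along the path has the numbers leaning for it: they put C2-C8 ahead, though not by enough on every measure for a firm call. The forecast that the path would run in two stages does not hold: the path has a single stage.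

Beyond the top, attention turns to the contact of C8 with C1 and to what remains between C8 and C2. Near the product end of the stretch, 96% into the stretch of the path in which the bonds change, the electronic energy at B3LYP-D3(BJ)/def2-SVP in the gas phase stands at 56.9 kcal/mol above the minimum at the reactant end of the path; C8-C1 is 1.80 Å long (bond order 0.88), C2-C8 is 2.67 Å long (0.05).

What remains is the height of the climb. For the geometry's own method the calculation finds a barrier of 83.2 kcal/mol in electronic energy above the minimum at the reactant end of the path at B3LYP-D3(BJ)/def2-SVP in the gas phase. A single-point evaluation on the same geometries yields a barrier of 89.7 kcal/mol in electronic energy above the minimum at the reactant end of the path at ωB97M-V/def2-TZVP//B3LYP-D3(BJ)/def2-SVP in the gas phase. Concerning the height, the blind forecast of 68.0 kcal/mol for the barrier in electronic energy above the minimum at the reactant end of the path at B3LYP-D3(BJ)/def2-SVP in the gas phase lies 15.2 kcal/mol under the calculated value.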